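Bonds to make and break, by label, read off this drawing: `C/[N:4]=[C:1](\C1CCCC1)[N:2]=[N+:8]=[N-:3]>>C[n:4]1[c:1](C2CCCC2)[n:2][n:8][n:3]1`. As drawn, from left to right, this step is an azide-tetrazole ring closure.

One bond forms, N4-N3, and none breaks. Note to self: start at C1 in the reactant. C1 carries a cyclopentyl group, a double bond to N4 and a single bond to N2. N4 bears a methyl group and nothing else beyond C1. N2 starts the azide chain N2, N8, N3, with a formal plus charge on N8 and a formal minus charge on N3, the terminal nitrogen, which has no substituent. Closing N4-N3 joins the two ends of the open chain N4, C1, N2, N8, N3. The product is a neutral five-membered ring of four nitrogens and one carbon, the tetrazole. Written with localised double bonds, the product shows where the rest goes: C1-N2 rises to a double bond, and N4-C1 and N2-N8 each drop to a single bond.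

Barriers are heights above the reactant at its lowest located minimum; barriers are told in electronic energy, at B3LYP-D3(BJ)/def2-SVP; the structures are the gas-phase ones throughout, and a solvent model is laid on them in single-point calculations. In the gas phase this step's barrier is 13.2 kcal/mol; in a conductor-like polarizable continuum model of acetonitrile it is 12.4 kcal/mol: the change of medium shifts the barrier by -0.8 kcal/mol. Taking the 414 counted steps of the class together, the median shift of the barrier is -1.2 kcal/mol; eight of ten lie between -1.8 kcal/mol and -0.5 kcal/mol; this step is one of the counted; it lies within that span. With a further step of the class in view, take 1.2 kcal/mol off its barrier in the gas phase to estimate the one in the conductor-like model of acetonitrile; that estimate has a margin of 0.7 kcal/mol (so far does the span reach from its median); the margin is on the shift alone, not on how true the continuum model is; with 0.7 kcal/mol of margin on 1.2 kcal/mol, eight cases of ten share the sign of the shift, while its size runs from -1.8 kcal/mol to -0.5 kcal/mol. Carried out on this step, the rule gives 13.2 kcal/mol less 1.2 kcal/mol, that is 12.0 kcal/mol; the barrier computed in the conductor-like model of acetonitrile is 12.4 kcal/mol; the gap, 0.4 kcal/mol, lies inside the margin; the barrier in the gas phase, left as it is, lies 0.8 kcal/mol from the value computed in the conductor-like model of acetonitrile.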